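When `[O-][N+]#CC(F)(F)F` meets `C#CC1CC1`, which of the two possible ring closures has the lower barrier, and what sets their transition states apart?

The nitrile oxide `FC(F)(F)[C:5]#[N+:6][O-:3]` has the trifluoromethyl group on C5, which is triple-bonded to N6, and O3 on N6 carries the negative formal charge. The alkyne `C1CC1[C:9]#[CH:7]` has the cyclopropyl group on C9, and its other end, C7, bears a hydrogen. The reacting ends of the nitrile oxide are thus C5 and O3, and those of the alkyne are C9 and C7. Both paths use the same two molecules, form two new bonds and close a five-membered ring. They differ in which alkyne carbon meets C5.

On the substituted carbon at carbon path, drawn as `FC(F)(F)[C:5]#[N+:6][O-:3].C1CC1[C:9]#[CH:7]>>FC(F)(F)[c:5]1[n:6][o:3][cH:7][c:9]1C1CC1`, C5-C9 and O3-C7 form. Its product `FC(F)(F)c1nocc1C1CC1` has the cyclopropyl group on the ring carbon next to the one bearing the trifluoromethyl group. On the substituted carbon at oxygen path, drawn as `FC(F)(F)[C:5]#[N+:6][O-:3].C1CC1[C:9]#[CH:7]>>FC(F)(F)[c:5]1[n:6][o:3][c:9](C2CC2)[cH:7]1`, C5-C7 and O3-C9 form. Its product `FC(F)(F)[c:5]1[cH:7][c:9](C2CC2)[o:3][n:6]1` has the cyclopropyl group on the ring carbon bonded to O3.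

The forecaster reasoned that the trifluoromethyl group would pull density out of the dipole and make C5 the electrophilic end. It thought that C7 would be the nucleophilic site of the alkyne, because the cyclopropyl group would push density toward the remote end. The forecaster argued that the best orbital match would join C5 to C7 and O3 to C9. It expected that the two substituents would get in each other's way on adjacent ring carbons in the substituted carbon at carbon path. The forecaster expected that the substituted carbon at oxygen path would have the lower barrier, and it guessed a definite value for the gap between the two barriers.

Unless something else is named, an energy here is an electronic energy at ωB97M-V/def2-TZVP on geometries from B3LYP-D3(BJ)/def2-SVP in the gas phase and a barrier is counted from the separated molecules. The blind forecast that the substituted carbon at oxygen path would have the lower barrier holds: the barrier in electronic energy above the separated molecules at ωB97M-V/def2-TZVP//B3LYP-D3(BJ)/def2-SVP in the gas phase on the substituted carbon at oxygen path, 12.3 kcal/mol, is lower than that on the substituted carbon at carbon path, 13.7 kcal/mol. On the size of the gap, the blind forecast of 3.0 kcal/mol for the gap by which the substituted carbon at oxygen path would lie below the other, both barriers taken in electronic energy above the separated molecules at ωB97M-V/def2-TZVP//B3LYP-D3(BJ)/def2-SVP in the gas phase, came out 1.6 kcal/mol too large, which counts as a hit.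

Now the two transition states. The bond orders are of Wiberg's kind, in the IAO basis and the charges are IAO charges, at B3LYP-D3(BJ)/def2-SVP. At each transition state the reacting atoms form a ring of five atoms. How far have the new bonds come? C5-C9 has covered 22% of the way to its product bond order at the transition state of the substituted carbon at carbon path, and O3-C7 has covered 17% of the way to its product bond order. On the other orientation, C5-C7 has covered 22% of the way to its product bond order at the transition state of the substituted carbon at oxygen path, and O3-C9 has covered 12% of the way to its product bond order. The transition state is early in both paths.

With both saddle points in view, the barriers can be set side by side. The substituted carbon at oxygen path is favoured over the substituted carbon at carbon path, of the paths computed: the barrier in electronic energy above the separated molecules at ωB97M-V/def2-TZVP//B3LYP-D3(BJ)/def2-SVP in the gas phase of the substituted carbon at oxygen path lies 1.4 kcal/mol below that of the substituted carbon at carbon path.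

What do the charges at the saddle points look like? At the nitrile carbon, the charge on C5 at the transition state of the substituted carbon at carbon path, -0.05 e, and that at the transition state of the substituted carbon at oxygen path, -0.05 e, are about the same. The remaining reacting atoms come next. One saddle point shows -0.27 e on O3 at the transition state of the substituted carbon at carbon path, -0.19 e on C7 and -0.04 e on C9. Its rival shows -0.29 e on O3 at the transition state of the substituted carbon at oxygen path, -0.25 e on C7 and 0.02 e on C9.

The two products come next, and the reaction energy in electronic energy between the separate, relaxed molecules of the two sides at ωB97M-V/def2-TZVP//B3LYP-D3(BJ)/def2-SVP in the gas phase on the substituted carbon at oxygen path, -93.4 kcal/mol, is lower than that on the substituted carbon at carbon path, -89.7 kcal/mol. One further comparison of the barriers remains. The barrier in electronic energy above the separated molecules at B3LYP-D3(BJ)/def2-SVP in the gas phase on the substituted carbon at oxygen path, 7.2 kcal/mol, is lower than that on the substituted carbon at carbon path, 9.0 kcal/mol.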